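In `[CH:3]#[N+:4][NH-:6].CC(=O)C1=CC(=O)[CH:1]=[CH:9]C1=O>>CC(=O)C1=CC(=O)[C@H:1]2[NH:6][N:4]=[CH:3][C@H:9]2C1=O`, C1 and C9 each bear one hydrogen and are joined by the double bond of a six-membered quinone ring, and each is bonded to a ring carbonyl carbon; the carbonyl carbon on C9 is attached to the ring carbon that carries the acetyl group. As drawn, from left to right, this step is a 1,3-dipolar cycloaddition of a nitrile imine to an alkene. The nitrile imine is a chain of three heavy atoms: C3 bears one hydrogen and is triply bonded to N4, and N4 is singly bonded to N6, which bears one hydrogen. The drawing places a formal positive charge on N4 and a formal negative charge on N6. The product is a single neutral molecule with two new bonds, C3-C9 and N6-C1. C9-C1 drops to a single bond and C3-N4 drops to a double bond. No pair of atoms bonded in the reactants is separated in the product. A five-membered ring of C1, N6, N4, C3 and C9 shares the C9-C1 bond with the six-membered ring. C1 and C9 are drawn as stereocentres in the product. The comparison is of electronic energies in the gas phase; by reaction energy is meant the difference between the separate, relaxed molecules of the two sides; both levels are run on one set of geometries, from B3LYP-D3(BJ)/def2-SVP. The reaction energy of this step is -51.1 kcal/mol at B3LYP/def2-SVP, -57.4 kcal/mol at B3LYP-D3(BJ)/def2-SVP: a shift of -6.3 kcal/mol. For this class (323 counted steps), shifts run from -9.2 kcal/mol to -5.6 kcal/mol in eight cases of ten, with a median of -7.1 kcal/mol; this step, one of those counted, lies inside that span. As to a further step of the class, take 7.1 kcal/mol off its reaction energy at B3LYP/def2-SVP to estimate the one at B3LYP-D3(BJ)/def2-SVP; the margin is 2.1 kcal/mol (how far the span above reaches from its median); the margin tells how well the one level can stand in for the other in this class, not how accurate either is. Applied to this step, the rule turns -51.1 kcal/mol into -58.2 kcal/mol (less 7.1 kcal/mol), where B3LYP-D3(BJ)/def2-SVP gives -57.4 kcal/mol, 0.8 kcal/mol away, inside the margin.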